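The question is how high the barrier of the step `C=C[N:7]=[N+:5]=[N-:2].CCCC[C:1]#[CH:9]>>C=C[n:7]1[n:5][n:2][cH:9][c:1]1CCCC` is, and what that number depends on.

Start with the drawn structures. In `C=C[N:7]=[N+:5]=[N-:2]` a vinyl group sits on N7, and the chain runs on through N5 to the terminal nitrogen N2. In `CCCC[C:1]#[CH:9]` a butyl chain sits on C1, and C9 is the terminal alkyne carbon, which carries a hydrogen. Two bonds form, N7-C1 and N2-C9. The product `C=Cn1nncc1CCCC` has a five-membered ring of three nitrogens and two carbons, with the vinyl group and the butyl chain on neighbouring ring atoms. The step drawn here, read from left to right, is a 1,3-dipolar cycloaddition of an azide to an alkyne.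

From these structures one would expect neither partner to be strongly activated. The forecaster reasoned that the butyl chain would do little for the orbital gap, and it thought the vinyl group would not make the azide a much better partner. It expected an unactivated case, with some extra cost from the vinyl group lying next to the butyl-bearing carbon. The forecaster judged the orbital match slightly unfavourable for this orientation. For the whole step, the forecaster reasoned that two new sigma bonds and a new ring would replace the pi systems of the partners. It expected an exothermic step and judged that the two substituents would not change that much.

The convention comes first: unless something else is named, barriers are counted from the separated molecules and given in electronic energy, in the gas phase, at ωB97M-V/def2-TZVP//B3LYP-D3(BJ)/def2-SVP. On this count the calculation gives the step a barrier of 20.4 kcal/mol at ωB97M-V/def2-TZVP//B3LYP-D3(BJ)/def2-SVP in the gas phase, in electronic energy, above the separated molecules. The blind forecast of 26.0 kcal/mol for the barrier in electronic energy above the separated molecules at ωB97M-V/def2-TZVP//B3LYP-D3(BJ)/def2-SVP in the gas phase was 5.6 kcal/mol too high.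

Next, the starting point of the count. The partners can be taken as separate molecules, or as the complex that they form at the reactant end of the path. The second starting point gives a barrier of 23.7 kcal/mol at ωB97M-V/def2-TZVP//B3LYP-D3(BJ)/def2-SVP in the gas phase, in electronic energy, above the complex of the two partners. The gap between the two zeros can also be read at the level of the geometries: counted from the complex of the two partners the barrier in electronic energy at B3LYP-D3(BJ)/def2-SVP in the gas phase is 4.3 kcal/mol higher than counted from the separated molecules. The depth of the complex is no sharp number here: in a double-zeta basis close partners borrow each other's basis functions, and that lowers both the complex and the transition state by a few kcal/mol against the separated molecules.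

Now the level of theory, with the structures left untouched. On the geometries optimised at B3LYP-D3(BJ)/def2-SVP, the saddle point's and those of the minima on both sides, the barrier in electronic energy above the separated molecules in the gas phase comes to 14.1 kcal/mol at B3LYP-D3(BJ)/def2-SVP, 20.7 kcal/mol at M06-2X/6-311+G(d,p), 23.0 kcal/mol at M06-2X/def2-TZVP, 20.0 kcal/mol at ωB97X-D/6-311+G(d,p) and 20.4 kcal/mol at ωB97M-V/def2-TZVP. Each of these can be set against the level of the geometries. Taking the first comparison, going from B3LYP-D3(BJ)/def2-SVP to M06-2X/6-311+G(d,p)//B3LYP-D3(BJ)/def2-SVP, in electronic energy in the gas phase, raises the barrier, counted from the separated molecules, by 6.6 kcal/mol. In the same way, going from B3LYP-D3(BJ)/def2-SVP to M06-2X/def2-TZVP//B3LYP-D3(BJ)/def2-SVP, in electronic energy in the gas phase, raises the barrier, counted from the separated molecules, by 8.9 kcal/mol. The third comparison runs alike: going from B3LYP-D3(BJ)/def2-SVP to ωB97X-D/6-311+G(d,p)//B3LYP-D3(BJ)/def2-SVP, in electronic energy in the gas phase, raises the barrier, counted from the separated molecules, by 5.9 kcal/mol.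

The medium comes last. The barrier, counted from the separated molecules, rises by 1.4 kcal/mol on the way from the gas phase into a conductor-like polarizable continuum model of acetonitrile, at B3LYP-D3(BJ)/def2-SVP, in electronic energy. The barrier, counted from the separated molecules, moves by 0.3 kcal/mol on the way from the gas phase into the SMD (solvation model based on density) continuum model of acetonitrile, at B3LYP-D3(BJ)/def2-SVP, in electronic energy: the two values count as about the same. Next, the barrier, counted from the separated molecules, moves by 0.9 kcal/mol on the way from the gas phase into a conductor-like polarizable continuum model of toluene, at B3LYP-D3(BJ)/def2-SVP, in electronic energy: the two values count as about the same. Finally, the barrier, counted from the separated molecules, moves by 0.4 kcal/mol on the way from the gas phase into the SMD (solvation model based on density) continuum model of toluene, at B3LYP-D3(BJ)/def2-SVP, in electronic energy: the two values count as about the same.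

What remains is where the step leads, the closed ring. The step has a -71.6 kcal/mol reaction energy at ωB97M-V/def2-TZVP//B3LYP-D3(BJ)/def2-SVP in the gas phase, in electronic energy, between the separate, relaxed molecules of the two sides. For the energy of the whole step, the blind forecast of -60.0 kcal/mol for the reaction energy in electronic energy between the separate, relaxed molecules of the two sides at ωB97M-V/def2-TZVP//B3LYP-D3(BJ)/def2-SVP in the gas phase was 11.6 kcal/mol too high. The path has a -68.0 kcal/mol reaction energy at ωB97M-V/def2-TZVP//B3LYP-D3(BJ)/def2-SVP in the gas phase, in electronic energy, between the minima at the two ends of the path. The same path shows a -66.7 kcal/mol reaction energy at B3LYP-D3(BJ)/def2-SVP in the gas phase, in electronic energy, between the minima at the two ends of the path.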